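`CO[C:4]1=[CH:1][CH:5]=[CH:8][CH2:9][S:7](=O)(=O)[CH2:6]1>>CO[C:4](/[CH:1]=[CH:5]\[CH:8]=[CH2:9])=[CH2:6].O=[S:7]=O`

`O=[S:7]1(=O)[CH2:9][CH:8]=[CH:5][CH:1]=[C:4](c2c(F)c(F)c(F)c(F)c2F)[CH2:6]1>>O=[S:7]=O.Fc1c(F)c(F)c([C:4](/[CH:1]=[CH:5]\[CH:8]=[CH2:9])=[CH2:6])c(F)c1F`

Read from left to right, both reactions drawn here are of one class: each is a cheletropic loss of sulfur dioxide from a 2,7-dihydrothiepine 1,1-dioxide to a hexa-1,3,5-triene whose middle double bond is cis along the chain.

What stays the same in the methoxy member and the pentafluorophenyl member is the ring and every atom that changes its bonding. Each reactant is a seven-membered ring of six carbons and one sulfur, and the sulfur carries two oxygens. Going round the ring, S7 is joined to the methylene carbon C9; then come C8 and C5, which share a double bond; then C1 and C4, which share a second one; and the methylene carbon C6 links C4 back to S7. Two bonds break, C9-S7 and C6-S7, and S7 leaves with its two oxygens. No new bond joins atoms that were apart in the ring. The double bonds change places along the carbon chain: C9-C8, C5-C1 and C4-C6 each rises to a double bond, and C8-C5 and C1-C4 each drops to a single bond. The one change from member to member is the group on C4: a methoxy group, bound through its oxygen, in the methoxy member, and a pentafluorophenyl ring, bound through carbon, in the pentafluorophenyl member. C4 stands in neither broken bond; it is next to C6, one of the two carbons that loses its bond to S7. The products are sulfur dioxide and an open chain of six carbons, in the order C6, C4, C1, C5, C8, C9, with the group still on C4.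

A gap is called only where it is larger than 1.0 kcal/mol; the numbers compared are electronic energies in the gas phase; the zero of both barriers is the reactant at its lowest located minimum; both levels use one set of geometries, optimised at B3LYP-D3(BJ)/def2-SVP.

At B3LYP/def2-SVP the calculation gives 17.0 kcal/mol for the methoxy member and 19.2 kcal/mol for the pentafluorophenyl member; the methoxy member's is the lower by 2.2 kcal/mol.

At B3LYP-D3(BJ)/def2-SVP, the methoxy member has a barrier of 17.4 kcal/mol and the pentafluorophenyl member one of 20.1 kcal/mol: the methoxy member has the lower barrier, by 2.7 kcal/mol.

Set against B3LYP/def2-SVP, B3LYP-D3(BJ)/def2-SVP moves the methoxy member's barrier by +0.4 kcal/mol and the pentafluorophenyl member's by +0.9 kcal/mol; the gap between the two, counted as the pentafluorophenyl member's barrier less the methoxy member's, changes from +2.2 kcal/mol to +2.7 kcal/mol, by 0.5 kcal/mol.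

For the 128 pairs counted in this class, which 92 reactions make up, a barrier's move has a median size of 1.6 kcal/mol, a gap's move one of 0.2 kcal/mol, and eight of ten gaps move by no more than 0.7 kcal/mol; 60 of the pairs have a gap that is called at B3LYP/def2-SVP: at B3LYP-D3(BJ)/def2-SVP the order is kept in 59 of these, turned round in none and too close to call in 1; this pair is one of those counted.

With a further pair of the class in view, the estimate of the gap at B3LYP-D3(BJ)/def2-SVP is the gap at B3LYP/def2-SVP, to within 0.7 kcal/mol in eight cases of ten; against a gap's 0.2 kcal/mol, a barrier's own median move is 1.6 kcal/mol: twice as much or more; what is counted is what the change of level does to a pair's gap, not the error of either level.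

With 0.5 kcal/mol, the move of this pair's gap lies within the allowance of 0.7 kcal/mol; the methoxy member has the lower barrier at B3LYP/def2-SVP and at B3LYP-D3(BJ)/def2-SVP alike: the order holds.

How often such an estimate holds was counted on some computed cases of the class; for further cases it may hold less often.

The barriers are better taken from ωB97M-V/def2-TZVP, which on the same geometries gives 34.6 kcal/mol for the methoxy member and 37.0 kcal/mol for the pentafluorophenyl member.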